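The bonds to count in `c1n[c:6](C2OCCO2)[n:4][n:7][cH:1]1.CO[C:9]#[CH:5]>>CO[c:9]1[cH:1]cn[c:6](C2OCCO2)[cH:5]1.[N:4]#[N:7]` are these: C1-C9 and C6-C5 have to be made, C1-N7 and N4-C6 have to be broken. Reading the drawing, C1 and C6 are the ring carbons of the triazine that take up the alkyne. C9 is the alkyne carbon with the methoxy group, and C5 is the alkyne carbon with the hydrogen. C6 also carries a five-membered acetal ring, drawn unchanged in the product. N4 and N7 stay bonded to one another and leave as dinitrogen. The ring that remains is six-membered and holds one nitrogen, with the methoxy group on C9 and the acetal ring on C6.

The saddle point and the minima on both sides of it were optimised at B3LYP-D3(BJ)/def2-SVP, and every other level named here is a single point on those geometries. The step drawn here, read from left to right, is a Diels-Alder reaction of a triazine or pyridazine with an alkyne in which dinitrogen leaves in the same kinetic step. From the saddle point the path followed at this level leads down to the aromatic ring and dinitrogen; at the bicyclic adduct's geometry, far below the saddle point, it crosses a nearly flat shelf, falling only a little, without stopping at a minimum: on this path cycloaddition and loss of dinitrogen are one step.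

Two things are open for anyone planning this step. How high is the barrier at this saddle point, and how much does that figure depend on the level used? And what is the reaction energy at each level?

Unless something else is named, barriers are counted from the separated molecules and given in electronic energy, in the gas phase, at B3LYP-D3(BJ)/def2-SVP.

The shifts come before the barriers themselves, one level after another. Starting with a change of level on the geometries in hand, going from B3LYP-D3(BJ)/def2-SVP to PBE0-D3(BJ)/def2-TZVP//B3LYP-D3(BJ)/def2-SVP, in electronic energy in the gas phase, moves the barrier, counted from the separated molecules, by 0.4 kcal/mol: the two values count as about the same. Next in line, going from B3LYP-D3(BJ)/def2-SVP to ωB97M-V/def2-TZVP//B3LYP-D3(BJ)/def2-SVP, in electronic energy in the gas phase, raises the barrier, counted from the separated molecules, by 3.9 kcal/mol. Three levels then share one functional and differ in basis set. For the opening one of the three, going from B3LYP-D3(BJ)/def2-SVP to ωB97X-D/def2-SVP//B3LYP-D3(BJ)/def2-SVP, in electronic energy in the gas phase, raises the barrier, counted from the separated molecules, by 3.6 kcal/mol. For the second, going from B3LYP-D3(BJ)/def2-SVP to ωB97X-D/def2-TZVP//B3LYP-D3(BJ)/def2-SVP, in electronic energy in the gas phase, raises the barrier, counted from the separated molecules, by 7.6 kcal/mol. For the third, going from B3LYP-D3(BJ)/def2-SVP to ωB97X-D/6-311+G(d,p)//B3LYP-D3(BJ)/def2-SVP, in electronic energy in the gas phase, raises the barrier, counted from the separated molecules, by 5.8 kcal/mol.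

Now the barriers, in the same order, beginning at the geometry's own level, where the calculation has a barrier of 16.1 kcal/mol at B3LYP-D3(BJ)/def2-SVP in the gas phase, in electronic energy, above the separated molecules. The opening single point puts this saddle point at a barrier of 16.5 kcal/mol at PBE0-D3(BJ)/def2-TZVP//B3LYP-D3(BJ)/def2-SVP in the gas phase, in electronic energy, above the separated molecules. Next comes a barrier of 20.0 kcal/mol at ωB97M-V/def2-TZVP//B3LYP-D3(BJ)/def2-SVP in the gas phase, in electronic energy, above the separated molecules. Among the three levels that share a functional, the series opens with a barrier of 19.7 kcal/mol at ωB97X-D/def2-SVP//B3LYP-D3(BJ)/def2-SVP in the gas phase, in electronic energy, above the separated molecules. Then comes a barrier of 23.7 kcal/mol at ωB97X-D/def2-TZVP//B3LYP-D3(BJ)/def2-SVP in the gas phase, in electronic energy, above the separated molecules. The series closes with a barrier of 21.9 kcal/mol at ωB97X-D/6-311+G(d,p)//B3LYP-D3(BJ)/def2-SVP in the gas phase, in electronic energy, above the separated molecules.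

The other end of the path remains, with the pyridine ring and dinitrogen as separate molecules. The geometry's own level has a reaction energy of -110.0 kcal/mol at B3LYP-D3(BJ)/def2-SVP in the gas phase, in electronic energy, between the separate, relaxed molecules of the two sides. The opening single point has a reaction energy of -110.4 kcal/mol at PBE0-D3(BJ)/def2-TZVP//B3LYP-D3(BJ)/def2-SVP in the gas phase, in electronic energy, between the separate, relaxed molecules of the two sides. Next comes a reaction energy of -112.7 kcal/mol at ωB97M-V/def2-TZVP//B3LYP-D3(BJ)/def2-SVP in the gas phase, in electronic energy, between the separate, relaxed molecules of the two sides. The three levels that share a functional open with a reaction energy of -112.0 kcal/mol at ωB97X-D/def2-SVP//B3LYP-D3(BJ)/def2-SVP in the gas phase, in electronic energy, between the separate, relaxed molecules of the two sides. Then comes a reaction energy of -111.6 kcal/mol at ωB97X-D/def2-TZVP//B3LYP-D3(BJ)/def2-SVP in the gas phase, in electronic energy, between the separate, relaxed molecules of the two sides. The series closes with a reaction energy of -111.3 kcal/mol at ωB97X-D/6-311+G(d,p)//B3LYP-D3(BJ)/def2-SVP in the gas phase, in electronic energy, between the separate, relaxed molecules of the two sides.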